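In `N#Cc1ccc(/[CH:9]=[CH:8]\[CH2:4][SiH3:6])cc1>>N#Cc1ccc([C@@H:9]([CH:8]=[CH2:4])[SiH3:6])cc1` one bond has to be made, Si6-C9, and one has to be broken, Si6-C4. The step drawn here, read from left to right, is a 1,3-silyl shift of an allylsilane. Reading the drawing: the silyl group starts on the methylene carbon C4 and ends on C9, the benzylic carbon that carries the ring with the cyano group, so the silicon travels between the two ends of the three-carbon chain C4, C8, C9. C4-C8 rises to a double bond and C8-C9 drops to a single bond. C9 ends up with four different substituents, and the product is drawn as one enantiomer.

Note to self: one saddle point, several honest numbers called the barrier. How high is the saddle point above the reactant? How far does that figure move with the kind of energy, and how far with the level of theory? Where does the path end, relative to where it started?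

Baseline for these notes: energies are given in electronic energy at ωB97M-V/def2-TZVP//B3LYP-D3(BJ)/def2-SVP in the gas phase, unless something else is named, and a barrier is counted from the reactant at its lowest located minimum. The calculation gives a barrier in electronic energy above the reactant at its lowest located minimum at ωB97M-V/def2-TZVP//B3LYP-D3(BJ)/def2-SVP in the gas phase that comes to 47.7 kcal/mol.

Now walk through the kinds of energy, starting from that bare electronic number. Zero-point energy is the vibrational energy a molecule keeps even in its lowest vibrational state. With that term in, the saddle point stands at a barrier in electronic energy with zero-point energy above the reactant at its lowest located minimum at ωB97M-V/def2-TZVP//B3LYP-D3(BJ)/def2-SVP in the gas phase that comes to 46.6 kcal/mol. Back on the geometry's own level, going from electronic energy to electronic energy with zero-point energy at B3LYP-D3(BJ)/def2-SVP in the gas phase lowers the barrier, counted from the reactant at its lowest located minimum, by 1.1 kcal/mol. Enthalpy is the next kind, and for it I note a barrier in enthalpy above the reactant at its lowest located minimum at ωB97M-V/def2-TZVP//B3LYP-D3(BJ)/def2-SVP in the gas phase that comes to 46.2 kcal/mol. On the geometry's own level, going from electronic energy to enthalpy at B3LYP-D3(BJ)/def2-SVP in the gas phase lowers the barrier, counted from the reactant at its lowest located minimum, by 1.5 kcal/mol.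

Free energy comes with two treatments of the low modes and two standard states. The harmonic treatment gives a barrier in free energy (harmonic, 1 atm) above the reactant at its lowest located minimum at ωB97M-V/def2-TZVP//B3LYP-D3(BJ)/def2-SVP in the gas phase that comes to 47.5 kcal/mol. Its partner at the other standard state is a barrier in free energy (harmonic, 1 M) above the reactant at its lowest located minimum at ωB97M-V/def2-TZVP//B3LYP-D3(BJ)/def2-SVP in the gas phase that comes to 47.5 kcal/mol. The treatment after Grimme gives a barrier in free energy (low modes after Grimme, 1 atm) above the reactant at its lowest located minimum at ωB97M-V/def2-TZVP//B3LYP-D3(BJ)/def2-SVP in the gas phase that comes to 47.2 kcal/mol. Its partner at the other standard state is a barrier in free energy (low modes after Grimme, 1 M) above the reactant at its lowest located minimum at ωB97M-V/def2-TZVP//B3LYP-D3(BJ)/def2-SVP in the gas phase that comes to 47.2 kcal/mol.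

Next question: what happens to the barrier when the geometries stay and only the single-point method changes? On the geometries optimised at B3LYP-D3(BJ)/def2-SVP, the saddle point's and those of the minima on both sides, the barrier in electronic energy above the reactant at its lowest located minimum in the gas phase comes to 47.3 kcal/mol at B3LYP-D3(BJ)/def2-SVP, 47.5 kcal/mol at B3LYP-D3(BJ)/6-31G(d), 43.5 kcal/mol at PBE0-D3(BJ)/def2-TZVP and 47.7 kcal/mol at ωB97M-V/def2-TZVP. I want two of these as shifts too. Set against B3LYP-D3(BJ)/def2-SVP, B3LYP-D3(BJ)/6-31G(d)//B3LYP-D3(BJ)/def2-SVP moves the barrier, counted from the reactant at its lowest located minimum, by 0.2 kcal/mol, which counts as about the same, both in electronic energy in the gas phase. Set against B3LYP-D3(BJ)/def2-SVP, PBE0-D3(BJ)/def2-TZVP//B3LYP-D3(BJ)/def2-SVP lowers the barrier, counted from the reactant at its lowest located minimum, by 3.8 kcal/mol, both in electronic energy in the gas phase.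

Solvent models come last, one medium at a time. Going from the gas phase to a conductor-like polarizable continuum model of acetonitrile at B3LYP-D3(BJ)/def2-SVP, in electronic energy, lowers the barrier, counted from the reactant at its lowest located minimum, by 1.6 kcal/mol, and going from the gas phase to the SMD (solvation model based on density) continuum model of acetonitrile at B3LYP-D3(BJ)/def2-SVP, in electronic energy, lowers the barrier, counted from the reactant at its lowest located minimum, by 1.2 kcal/mol. In the second medium, going from the gas phase to a conductor-like polarizable continuum model of toluene at B3LYP-D3(BJ)/def2-SVP, in electronic energy, moves the barrier, counted from the reactant at its lowest located minimum, by 0.8 kcal/mol, which counts as about the same, and going from the gas phase to the SMD (solvation model based on density) continuum model of toluene at B3LYP-D3(BJ)/def2-SVP, in electronic energy, moves the barrier, counted from the reactant at its lowest located minimum, by 0.2 kcal/mol, which counts as about the same.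

And the end of the path? The step has a reaction energy in electronic energy between the minima at the two ends of the path at B3LYP-D3(BJ)/def2-SVP in the gas phase that comes to 4.1 kcal/mol. It also has a reaction energy in electronic energy between the minima at the two ends of the path at ωB97M-V/def2-TZVP//B3LYP-D3(BJ)/def2-SVP in the gas phase that comes to 2.8 kcal/mol.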